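Faced with `COC(=O)[C:1](C(C)=O)=[N+:8]=[N-:5].c1cc([C:4]#[CH:2])ccn1>>COC(=O)[C@@:1]1(C(C)=O)[N:8]=[N:5][CH:2]=[C:4]1c1ccncc1`, the forecaster reasoned that the ester and acetyl groups on C1 would pull electron density out of the dipole. The step drawn here, read from left to right, is a 1,3-dipolar cycloaddition of a diazo compound to an alkyne. Partner A is `COC(=O)[C:1](=[N+:8]=[N-:5])C(C)=O`, which bears C1, N5 and N8, and partner B is `[CH:2]#[C:4]c1ccncc1`, which bears C2 and C4. In the drawn product, C1, N8, N5, C2 and C4 make up a ring of five atoms, and the new bonds C1-C4 and N5-C2 close it. C1 keeps its ester and acetyl groups and becomes a quaternary carbon, and C4 carries the pyridyl ring.

The forecaster thought that the pull on the dipole would leave partner A less reactive than an unsubstituted diazo compound. It reasoned that the pyridyl ring would make partner B somewhat electron-poor as well. The forecaster concluded that neither partner would be strongly activated toward the other. The forecaster expected the join of C1 to C4 to add a further cost, with the quaternary centre next to the pyridyl ring. For the geometry, the forecaster pictured both new bonds forming at once but unequally. It reasoned that the bond from the polarizable diazo carbon to the internal alkyne carbon should be the more advanced one and that N5-C2 should lag. The groups around C1-C4 were expected to keep that bond from being very short. With both bonds still long and the alkyne only partly bent, the transition state was expected to sit midway along the path.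

What has to be known first is whether a saddle point joins the two ends. The calculation locates one with a single imaginary frequency of 456i cm-1. Along the path the bonds change in one stage.

Next, how long are the forming bonds at that point? The closed ring has C1-C4 at 1.50 Å at the product end of the path, and the saddle point has C1-C4 at 2.35 Å at the transition state. The forecast of 2.28 Å for C1-C4 was 0.07 Å too short, which counts as a hit. The nitrogen end needs the same measurement: the path finishes with N5-C2 at 1.41 Å at the product end of the path and passes the saddle point with N5-C2 at 2.01 Å at the transition state. The forecast of 2.40 Å for N5-C2 was 0.39 Å too long.

What does the motion across the saddle point do to these two distances? C1-C4 makes up 45% of the stretching of the two forming bonds in the imaginary mode, and N5-C2 makes up 55% of the stretching of the two forming bonds in the imaginary mode.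

How much bonding do those distances carry? The charges are IAO charges and the bond orders are of Wiberg's kind, in the IAO basis, at B3LYP-D3(BJ)/def2-SVP. The optimised structure has a C1-C4 bond order of 0.25 at the transition state and an N5-C2 bond order of 0.42. The three old bonds of the ring stand at a C1-N8 bond order of 1.20, a C4-C2 bond order of 2.41 and an N8-N5 bond order of 2.26. How far has each forming bond travelled from its start? C1-C4 has made 25% of its change in bond order, and N5-C2 has made 37% of its change in bond order. The blind forecast that C1-C4 would be the more advanced bond does not hold: N5-C2 leads. The two forming bonds have made 31% of their change in bond order on average, with a synchronicity of 0.81 at the transition state. Where on the path does the saddle point lie? The blind forecast that the transition state would be central does not hold: the transition state is early.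

Now the price of reaching that point. The level is ωB97M-V/def2-TZVP//B3LYP-D3(BJ)/def2-SVP in the gas phase, the energies are given in electronic energy and a barrier is counted from the complex of the two partners, unless something else is named. Which frontier orbitals face each other across the smallest gap? The gap from the HOMO of partner B to the LUMO of partner A at B3LYP-D3(BJ)/def2-SVP, 4.7 eV, is smaller than the gap from the HOMO of partner A to the LUMO of partner B at B3LYP-D3(BJ)/def2-SVP, 5.5 eV. Which partner pays for the deformation? The electronic distortion energy of partner A at B3LYP-D3(BJ)/def2-SVP in the gas phase, 29.6 kcal/mol, is larger than that of partner B, 12.1 kcal/mol. Do those costs and the attraction between the partners close the account? The 29.6 kcal/mol of electronic energy to distort partner A, the 12.1 kcal/mol of electronic energy to distort partner B and the electronic interaction energy of -22.8 kcal/mol between them add up to the barrier of 18.9 kcal/mol in electronic energy above the separated molecules at B3LYP-D3(BJ)/def2-SVP in the gas phase. Does a surrounding medium move that figure? The barrier, counted from the separated molecules, moves by 0.4 kcal/mol on the way from the gas phase into the SMD (solvation model based on density) continuum model of acetonitrile, at B3LYP-D3(BJ)/def2-SVP, in electronic energy: the two values count as about the same. The second medium gets the same test: the barrier, counted from the separated molecules, moves by 0.5 kcal/mol on the way from the gas phase into the SMD (solvation model based on density) continuum model of toluene, at B3LYP-D3(BJ)/def2-SVP, in electronic energy: the two values count as about the same.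

How much does the whole step release? The calculation reports a reaction energy that comes to -36.3 kcal/mol in electronic energy between the minima at the two ends of the path at ωB97M-V/def2-TZVP//B3LYP-D3(BJ)/def2-SVP in the gas phase.

One height remains to be asked for. The saddle point carries a barrier of 28.8 kcal/mol in electronic energy above the complex of the two partners at ωB97M-V/def2-TZVP//B3LYP-D3(BJ)/def2-SVP in the gas phase. The blind forecast of 22.0 kcal/mol for the barrier in electronic energy above the complex of the two partners at ωB97M-V/def2-TZVP//B3LYP-D3(BJ)/def2-SVP in the gas phase was 6.8 kcal/mol too low.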